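`C[C:6]1=[CH:9][S:3][C@H:8]1C1OCCO1>>C/[C:6]([CH:9]=[S:3])=[CH:8]\C1OCCO1`

`C[C:6]1=[CH:9][S:3][C@H:8]1c1cccnc1>>C/[C:6]([CH:9]=[S:3])=[CH:8]\c1cccnc1`

Each of the two reactions drawn here, read from left to right, is a four-electron ring opening of a 2H-thiete.

Notes to self: one change only, the group on C8. The 1,3-dioxolan-2-yl member carries a saturated five-membered ring with two oxygens, joined to C8 through the ring carbon between those oxygens. The 3-pyridyl member carries a six-membered ring with one nitrogen, joined through a carbon that has a single carbon between it and the nitrogen. The rest of the two drawings is identical.

Each reactant is a four-membered ring of S3, C9, C6 and C8, with a double bond between C6 and C9. C6 bears a methyl group, C9 bears one hydrogen, and C8 bears one hydrogen and the varied group.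

The bond changes are the same in both members. S3-C8 breaks and the ring opens. S3-C9 rises to a double bond, C6-C8 rises to a double bond, and C9-C6 drops to a single bond.

The varied group sits directly on a reacting atom: C8 is one end of the breaking bond and one end of the new carbon-carbon double bond. Each product is an open-chain thioaldehyde, with C9 as its thiocarbonyl carbon attached to C6; the methyl group remains on C6 and the varied group remains on C8.

One set of geometries, from B3LYP-D3(BJ)/def2-SVP, serves both kinds of energy, and the harmonic frequencies come from there too; which barrier is the lower is said only for gaps over 1.0 kcal/mol; either member's barrier starts from the reactant at its lowest located minimum; the numbers compared are barriers at B3LYP-D3(BJ)/def2-SVP in the gas phase; for the free energies every molecule counts as an ideal gas at 1 atm and 298.15 K.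

In electronic energy one finds a barrier of 24.5 kcal/mol for the 1,3-dioxolan-2-yl member and of 19.2 kcal/mol for the 3-pyridyl member; the gap is 5.3 kcal/mol, and the lower barrier is the 3-pyridyl member's.

The barriers in free energy are 23.4 kcal/mol for the 1,3-dioxolan-2-yl member and 18.3 kcal/mol for the 3-pyridyl member; the 3-pyridyl member's is the lower by 5.1 kcal/mol.

Going from electronic energy to free energy, the barrier of the 1,3-dioxolan-2-yl member moves by -1.1 kcal/mol, that of the 3-pyridyl member by -0.9 kcal/mol; with its sign, as the 3-pyridyl member's barrier less the 1,3-dioxolan-2-yl member's, the gap reads -5.3 kcal/mol and then -5.1 kcal/mol: a move of 0.2 kcal/mol.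

Over 54 counted pairs, made of 45 reactions of this class, by size, the median move is 0.9 kcal/mol for a barrier and 0.2 kcal/mol for a gap, and eight gaps of ten move by 0.5 kcal/mol or less; of the 37 pairs whose gap is called in electronic energy, the order is kept in free energy by 35, turned round by none and too close to call for 2; the count holds this pair too.

Where a further pair of the class comes in, what the gap is in electronic energy serves as the estimate in free energy, and 0.5 kcal/mol is what eight of ten keep within; the barriers themselves move at least twice as far: 0.9 kcal/mol in the median against 0.2 kcal/mol; how true the harmonic treatment is lies outside these numbers.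

The gap of this pair moves by 0.2 kcal/mol, which lies within the 0.5 kcal/mol of eight in ten; and the order stands: the lower barrier is the 3-pyridyl member's in electronic energy and in free energy.

How often such an estimate holds was counted on some computed cases of the class; for further cases it may hold less often.

On the same geometries the more reliable ωB97M-V/def2-TZVP gives electronic barriers of 31.0 kcal/mol for the 1,3-dioxolan-2-yl member and 26.5 kcal/mol for the 3-pyridyl member.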